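Bonds to make and break, as drawn: `Clc1ccccc1[C:8](/[CH:2]=[CH:5]\[CH:1]=[CH2:7])=[O:4]>>Clc1ccccc1[C:8]1=[CH:2][CH:5]=[CH:1][CH2:7][O:4]1`. As drawn, from left to right, this step is a 6 pi electrocyclic ring closure. To make: C7-O4, the one new bond, between the terminal carbon of the chain and the carbonyl oxygen. To break outright: nothing, since each chain atom stays joined to its neighbours. The rest is a reshuffling of double bonds: C7-C1 drops to a single bond, C5-C2 drops to a single bond and C8-O4 drops to a single bond, while C1-C5 rises to a double bond and C2-C8 rises to a double bond.

Now the reactant, an open-chain ketone. C8 is the carbonyl carbon, double-bonded to O4, and it carries two substituents: a chlorophenyl ring, with the chlorine on the ring carbon next to the point of attachment, and the unsaturated chain. That chain runs from C2 through C5 and C1 to C7, with double bonds at C5-C2 and C7-C1, both in conjugation with the carbonyl. The C5-C2 double bond is drawn cis, with C8 and C1 on the same side of it. C2, C5 and C1 each carry one hydrogen, and C7 is a methylene end with two hydrogens. O4 is bonded to C8 alone. C8 is the one reacting atom with a substituent other than hydrogen. No atom carries a formal charge.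

The product has a new six-membered ring of five carbons and one oxygen, closed by C7-O4: O4 is now a ring ether oxygen, C7 a ring methylene, and C8 bears the chlorophenyl ring on a ring double bond.

Both barriers are electronic energies in the gas phase, counted from the reactant at its lowest located minimum, on geometries from B3LYP-D3(BJ)/def2-SVP. The barrier of this step: 22.7 kcal/mol at B3LYP/def2-SVP; 21.2 kcal/mol at B3LYP-D3(BJ)/def2-SVP; the move, -1.5 kcal/mol. In its class, 171 steps computed alike, the same change comes to -1.5 kcal/mol in the median and to between -3.3 kcal/mol and -1.0 kcal/mol in eight of ten: this step lies inside that span. For a next step of this class computed alike: add the class's median to the barrier at B3LYP/def2-SVP and allow for 1.8 kcal/mol: so near the sum came to the barrier at B3LYP-D3(BJ)/def2-SVP in eight of ten or more of these steps. Held against this step: the sum, 21.2 kcal/mol, lies 0.0 kcal/mol from the barrier at B3LYP-D3(BJ)/def2-SVP, 21.2 kcal/mol: inside the allowance.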